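Student: Where along the path does the ring in `C/[C:7](N)=[C:2](\O)[CH:6]=[O:1]` close, and how high is the climb to `C[C@@]1(N)OC=C1O`?

Let us begin with what the drawing shows. C7 carries a methyl group and an amino group and is doubly bonded to C2. C2 carries a hydroxyl group and is joined to the aldehyde carbon C6, whose carbonyl oxygen is O1. The four atoms C7, C2, C6 and O1 make a chain, and in the product they make a ring of four atoms. C7-O1 forms. C2-C7 drops to a single bond, C2-C6 rises to a double bond, and C6-O1 drops to a single bond. With labels the whole step is `C/[C:7](N)=[C:2](\O)[CH:6]=[O:1]>>C[C@@:7]1(N)[O:1][CH:6]=[C:2]1O`.

A forecaster who saw only these structures worked through three questions. The forecaster reasoned that a small ring with poor orbital overlap should be costly to close. It reasoned that the amino group would push electron density toward O1, and that this should make the closure cheaper than for a plain enone. The forecaster thought that the hydroxyl group on C2 would hold the open form in place, which should push the cost back up. The forecaster concluded that the product should lie above the reactant in energy, so the transition state was expected to look like the product. The forecaster argued that only one bond forms and that the electrons would shift along with it continuously, so no intermediate was expected.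

Now we walk along the path. Two conventions come in here: energies are given in electronic energy at B3LYP-D3(BJ)/def2-SVP in the gas phase, unless something else is named, and a barrier is counted from the minimum at the reactant end of the path. Also, the bond orders are of Wiberg's kind, in the IAO basis and the charges are IAO charges.

Look at the distance between the carbonyl oxygen and the carbon that bears the amino group near the start of the stretch: at 4% of the stretch of the path in which the bonds change the electronic energy at B3LYP-D3(BJ)/def2-SVP in the gas phase is 48.2 kcal/mol above the minimum at the reactant end of the path, with C7-O1 at 2.36 Å (bond order 0.13).

Where does the top lie? The calculation finds that the transition state comes at 19% of the stretch of the path in which the bonds change. On the position: the blind forecast that the transition state would be late does not hold: judged by how far the bond changes have come, the transition state is early.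

How high is that top? The calculation gives a barrier of 49.0 kcal/mol in electronic energy above the minimum at the reactant end of the path at B3LYP-D3(BJ)/def2-SVP in the gas phase. On the same geometries a second level gives a barrier of 45.7 kcal/mol in electronic energy above the minimum at the reactant end of the path at ωB97M-V/def2-TZVP//B3LYP-D3(BJ)/def2-SVP in the gas phase. As for the height, the blind forecast of 36.0 kcal/mol for the barrier in electronic energy above the minimum at the reactant end of the path at B3LYP-D3(BJ)/def2-SVP in the gas phase came out 13.0 kcal/mol too low.

Past the top, keep your eye on the same pair of atoms and on the energy beside it. The calculation finds that at 76% of the stretch of the path in which the bonds change the electronic energy at B3LYP-D3(BJ)/def2-SVP in the gas phase is 43.1 kcal/mol above the minimum at the reactant end of the path, with C7-O1 at 1.75 Å (bond order 0.63).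

One question is left: does the path hold a pause somewhere between these points? On the course of the path, the blind forecast that the path would run in one stage holds: along the path the bonds change in one stage.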